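In `CCC[C:10](=[O:9])[CH:7]=[C:8]=[O:6].C[C:5]#[C:4]C>>CCC[c:10]1[o:9][c:5](C)[c:4](C)[c:8](=[O:6])[cH:7]1`, C10 carries a propyl group and the carbonyl oxygen O9, the neighbouring C7 carries one hydrogen, and each of the alkyne carbons C4 and C5 carries one methyl group. As drawn, from left to right, this step is a [4+2] cycloaddition of an alpha-oxoketene with an alkyne to a 4H-pyran-4-one. The alpha-oxoketene `CCC[C:10](=[O:9])[CH:7]=[C:8]=[O:6]` has its carbonyl group at C10 joined by the single bond C10-C7 to a ketene unit, in which C8 stands between C7 and O6 and is double-bonded to both. Read along the chain, O9, C10, C7 and C8 form a stretch of four atoms with a double bond at each end, and its end atoms O9 and C8 are the reacting termini. The alkyne `C[C:5]#[C:4]C` brings the triple bond C5-C4, and both of its carbons bear the same group, so the two ways of joining it to that stretch lead to one product. Two bonds form: O9-C5 links the carbonyl oxygen to one alkyne carbon, and C8-C4 links the ketene carbon to the other. O9-C10 drops to a single bond, C7-C8 drops to a single bond, and C10-C7 rises to a double bond. C5-C4 drops from a triple to a double bond. No atom leaves and no hydrogen moves. New in the product is a six-membered ring of O9, C10, C7, C8, C4 and C5, with O9 as the ring oxygen; C10 bears the propyl group, C7 its hydrogen, C5 and C4 one methyl group each, and C8 the carbonyl oxygen O6. Counted from the separated molecules: electronic energies, gas phase, geometries from B3LYP-D3(BJ)/def2-SVP throughout. +8.0 kcal/mol: by so much this step's barrier moves from B3LYP-D3(BJ)/def2-SVP, 14.1 kcal/mol, to ωB97M-V/def2-TZVP, 22.1 kcal/mol. In its class, 127 steps computed alike, the same change comes to +7.4 kcal/mol in the median and to between +6.1 kcal/mol and +8.2 kcal/mol in eight of ten: this step lies inside that span. A next step of this class computed alike: its barrier at B3LYP-D3(BJ)/def2-SVP plus the class's median, give or take 1.3 kcal/mol, is what to expect at ωB97M-V/def2-TZVP: it held in eight of ten or more of these steps. This step's own sum, 21.5 kcal/mol, misses its barrier at ωB97M-V/def2-TZVP by 0.6 kcal/mol: within the allowance; with nothing added the two barriers lie 8.0 kcal/mol apart; this step is itself among the 127 steps counted.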